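Start with what sits on and next to the reacting atoms in `C/C(C1CCC1)=[C:2]1\[CH2:1][C:3](=O)[O:7]1>>CC(C1CCC1)=[C:2]=[O:7].O=[C:3]=[CH2:1]`. As drawn, from left to right, this step is a [2+2] cycloreversion of a 4-alkylidene beta-lactone to two ketenes. C2 is doubly bonded, outside the ring, to a carbon bearing a methyl group and a cyclobutyl group. C1 is a methylene carbon with its two hydrogens, bonded to C2 and C3. C3 carries the unlabelled carbonyl oxygen and is single-bonded to the ring oxygen O7, which is also bonded to C2. Note for later: the reactant `C/C(=C1\CC(=O)O1)C1CCC1` has a four-membered ring of three carbons and one oxygen, and the cyclobutyl group is a separate ring on its side chain. On the right stand two ketenes. In `CC(C1CCC1)=[C:2]=[O:7]`, C2 is the central ketene carbon, with O7 as its oxygen and the methyl and cyclobutyl groups on the terminal carbon. In `O=[C:3]=[CH2:1]`, the unsubstituted ketene, C1 is the methylene end and C3 the central carbon, still holding the carbonyl oxygen. C1-C2 breaks and C3-O7 breaks; these are opposite edges of the ring. No atom pair on the product side is newly joined. C1-C3 rises to a double bond, and O7-C2 rises to a double bond. The geometries come from B3LYP-D3(BJ)/def2-SVP and stay the same at both levels; the energies are electronic, in the gas phase; by reaction energy is meant the difference between the separate, relaxed molecules of the two sides. For this step the calculation gives a reaction energy of 26.8 kcal/mol at B3LYP/def2-SVP and of 30.4 kcal/mol at B3LYP-D3(BJ)/def2-SVP: the reaction energy shifts by +3.6 kcal/mol. Among the 54 steps counted for this class, the shift has a median of +3.9 kcal/mol, eight of ten from +3.2 kcal/mol to +5.5 kcal/mol; this step is among those counted and lies inside that span. Given a further step of the class, add 3.9 kcal/mol to its reaction energy at B3LYP/def2-SVP to estimate the one at B3LYP-D3(BJ)/def2-SVP, with a margin of 1.6 kcal/mol, as far as that span reaches from the median; what the margin covers is the shift's spread among the counted steps, not the error of either level. Worked on this step, 26.8 kcal/mol plus 3.9 kcal/mol makes 30.7 kcal/mol; the value computed at B3LYP-D3(BJ)/def2-SVP is 30.4 kcal/mol, a gap of 0.3 kcal/mol, inside the margin.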